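At the reactant end of the path every bond still stands as drawn on the left of `FC(F)(F)c1cccc([C@H:4]2[CH:3]=[CH:2][CH:1]=[CH:5]2)c1>>FC(F)(F)c1cccc([C:4]2=[CH:3][CH:2]=[CH:1][CH2:5]2)c1`. The step drawn here, read from left to right, is a [1,5]-sigmatropic hydrogen shift.

The reactant is a cyclopentadiene: a ring of five carbon atoms that runs C4, C3, C2, C1, C5 and back to C4. Its two double bonds are C3-C2 and C1-C5, and C4 is its one saturated carbon. C3, C2, C1 and C5 each carry one hydrogen. C4 carries H4 and an aryl group, a benzene ring with a trifluoromethyl group meta to the point of attachment. The five-membered ring bears no other substituent. Read from C4 in either direction, the ring gives the same sequence of atoms, so C3 and C5 are equivalent as drawn; the labels name C5 as the carbon that receives H4.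

In the product, the former H4 stands on C5, the ring neighbour of C4. One bond breaks, H4-C4, and one forms, H4-C5. The double bonds of the ring shift in the same step: C4-C3 rises to a double bond and C2-C1 rises to a double bond, while C3-C2 drops to a single bond and C1-C5 drops to a single bond. C5 becomes the methylene carbon of the ring, bearing the former H4 beside the hydrogen it already had. C4 ends with no hydrogen at all and keeps the aryl group, which now sits on a doubly bonded carbon at one end of the diene C4-C3, C2-C1. C3, C2 and C1 keep one hydrogen each, and each of them remains a doubly bonded ring carbon. The product is again a cyclopentadiene and an isomer of the reactant, with the same five ring atoms in the same sequence. The benzene ring and the trifluoromethyl group stay attached as drawn on both sides of the reaction, and C4 and C5 are the two carbons whose count of hydrogens changes.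

How far a bond has come means the share that it has made of its change in Wiberg bond order between the path's two ends; energies are electronic, at B3LYP-D3(BJ)/def2-SVP, in the gas phase, counted from the minimum at the reactant end of the path. 23.3 kcal/mol up to the saddle point, -7.5 kcal/mol from end to end of the path. The saddle point has H4-C5 at 1.34 Å (bond order 0.40) and H4-C4 at 1.29 Å (bond order 0.46). There the two forming and breaking bonds have come 46% of their way on the mean; in its class, 508 steps computed alike, the median is 49% and eight of ten lie between 47% and 51%: this step lies at the lower edge of that span, within a point of its end. Cut in two at their median reaction energy, -3.4 kcal/mol, these steps stand so: the half with the lower reaction energies has its saddle points at a median of 49%, the other half at 50%: within a point of each other: in this class the two halves do not part; this step is of the half with the lower reaction energies. Its class beside two others computed alike, in the order of their median reaction energies; each gives that median and the median of how far the bonds have come at the saddle points: a loss of carbon dioxide from a dioxazolone to an isocyanate (the Lossen type), 65 steps: -46.0 kcal/mol, 45%; a retro-Diels-Alder loss of an alkene from a bicyclooctadiene to an arene, 43 steps: -10.3 kcal/mol, 50%; this step's class, 508 steps: -3.4 kcal/mol, 49%. A next step of this step's class has 2 points to allow for around the class's median: eight of ten or more of its steps keep within that.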